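`CC(C)[C:1](=O)[O:8]/[CH:2]=[N:5]/C`

Nothing here gets taken on trust, so begin with what is drawn. C1 is a carbonyl carbon that carries an isopropyl group. Its single bond to O8 links it to C2, which bears one hydrogen and a double bond to N5. N5 in turn carries a methyl group. The step as drawn is `CC(C)[C:1](=O)[O:8]/[CH:2]=[N:5]/C>>CC(C)[C:1](=O)[N:5](C)[CH:2]=[O:8]`. The step drawn here, read from left to right, is a Mumm rearrangement. Two bonds are marked: the N5-C1 bond forms and the O8-C1 bond breaks. The C2-O8 bond rises to a double bond and the C2-N5 bond drops to a single bond, so C2 ends up as a formyl carbon and N5 carries both C1 and C2.

From these structures alone, what would one expect? The forecaster pictured N5, C2, O8 and C1 closing into a ring at the transition state. It judged the barrier by weighing the cost of that ring against the driving force. The forecaster reasoned that addition to a carbonyl would normally lead. N5 would reach C1 and C1 would turn tetrahedral, and only then should the O8-C1 bond stretch and break. The forecaster expected the N5-C1 bond to change before the O8-C1 bond. It pictured an addition-like part and then an elimination-like part. From the structures one would expect a path in two stages. The forecaster inferred a central transition state from formation running ahead of cleavage in an exothermic step.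

Now test each claim against the calculation. What follows is electronic energy at B3LYP-D3(BJ)/def2-SVP in the gas phase wherever nothing else is named, with each barrier counted from the minimum at the reactant end of the path. The bond orders are of Wiberg's kind, in the IAO basis.

Where on the way does the saddle stand? The transition state comes at 34% of the stretch of the path in which the bonds change. And what do N5-C1 and O8-C1 look like at that spot? At 34% of the stretch of the path in which the bonds change the electronic energy at B3LYP-D3(BJ)/def2-SVP in the gas phase is 17.9 kcal/mol above the minimum at the reactant end of the path, with N5-C1 at 1.94 Å (bond order 0.40), O8-C1 at 1.81 Å (0.44). How far have N5-C1 and O8-C1 gone between them there? The blind forecast that the transition state would be central holds: the two forming and breaking bonds have made 46% of their change in bond order at the transition state, on average: by that measure (under 40% early, over 60% late) it is central; where it lies on the way, in per cent of the stretch, is another measure.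

And how high is this saddle? The calculation gives a 19.6 kcal/mol barrier in electronic energy above the minimum at the reactant end of the path at ωB97M-V/def2-TZVP//B3LYP-D3(BJ)/def2-SVP in the gas phase. Beside it stands a 17.9 kcal/mol barrier in electronic energy above the minimum at the reactant end of the path at B3LYP-D3(BJ)/def2-SVP in the gas phase. The blind forecast of 28.0 kcal/mol for the barrier in electronic energy above the minimum at the reactant end of the path at B3LYP-D3(BJ)/def2-SVP in the gas phase lies 10.1 kcal/mol over the calculated value.

In what sequence do N5-C1 and O8-C1 change? N5-C1 reaches half of its change at 39% of the stretch of the path in which the bonds change, and O8-C1 reaches half of its change at 33% of that stretch. The blind forecast that N5-C1 would change before O8-C1 along the path has the numbers leaning against it: they put O8-C1 ahead, though not by enough on every measure for a firm call.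

How many stages does the path hold? The forecast that the path would run in two stages does not hold: the path runs in one stage.

Past the saddle, look again at N5-C1 and O8-C1: where do they stand now? At 75% of the stretch of the path in which the bonds change the electronic energy at B3LYP-D3(BJ)/def2-SVP in the gas phase is 8.6 kcal/mol below the minimum at the reactant end of the path, with N5-C1 at 1.46 Å (bond order 0.90), O8-C1 at 2.63 Å (0.01). The point at 75% of that stretch is not the path's end: its energy stands 12.5 kcal/mol above the minimum at the product end of the path. Over the whole step the calculation finds a reaction energy of -21.1 kcal/mol in electronic energy between the minima at the two ends of the path at B3LYP-D3(BJ)/def2-SVP in the gas phase.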